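`CCO[C:4](=[CH2:7])[N-:3][N+:8]#[C:6]C`

C6-C7, N3-C4, C4-C7 and C6-N8 are the bonds that have to be made or altered in the reaction as drawn, `CCO[C:4](=[CH2:7])[N-:3][N+:8]#[C:6]C>>CCO[C:4]1=[N:3][N:8]=[C:6](C)[CH2:7]1`. As drawn, from left to right, this step is a 1,5-electrocyclisation of an N-vinyl nitrile imine.

C6-C7 is the one bond that has to be made, and no bond is broken outright. The reactant is an open-chain molecule whose reacting backbone has five atoms. It starts at the methylene end C7, which carries two hydrogens and is double-bonded to C4. C4 also bears an ethoxy group and is singly bonded to N3. N3 carries the formal negative charge and is joined to N8, which carries the formal positive charge. N8 is triple-bonded to C6, and C6 bears a methyl group as its one substituent. The two formal charges stand on neighbouring nitrogen atoms, so the molecule is neutral overall. C7 and C6 stand at the two ends of the backbone, and these are the atoms that must meet.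

When C6-C7 forms, it closes the chain into a ring. C4-C7 drops to a single bond, N3-C4 rises to a double bond, and C6-N8 goes from a triple to a double bond. The product is a five-membered ring of C4, N3, N8, C6 and C7 that has no formal charges. Its new features are the ring methylene C7, now set between C4 and C6, and the double bonds from C4 to N3 and from C6 to N8.

Gas phase, electronic energies, barriers from the reactant at its lowest located minimum; the geometries come from B3LYP-D3(BJ)/def2-SVP. 17.1 kcal/mol at M06-2X/def2-TZVP, 13.4 kcal/mol at ωB97M-V/def2-TZVP: this step's barrier moves by -3.7 kcal/mol between the two. Of its class 100 steps are computed alike: for them that move has a median of -4.1 kcal/mol, and eight of ten lie between -5.1 kcal/mol and -3.7 kcal/mol: this step lies at the upper edge of that span. What to allow for on a next step of this class computed alike: 1.0 kcal/mol around the barrier at M06-2X/def2-TZVP with the class's median added, as in eight of ten or more of these steps. For this step the sum is 13.0 kcal/mol and the barrier at ωB97M-V/def2-TZVP 13.4 kcal/mol: 0.4 kcal/mol apart, within the allowance; with nothing added the two barriers lie 3.7 kcal/mol apart; this step is itself among the 100 steps counted.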